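Student: How does the methyl group in `C#CNOC` get from oxygen to nitrogen, and how high is the climb?

Tutor: Let us begin with what the drawing shows. In `C#C[NH:1][O:3][CH3:2]` the nitrogen N1 carries an ethynyl group, one hydrogen and the oxygen O3. The oxygen in turn carries the methyl carbon C2. In the product `C#C[N@H+:1]([O-:3])[CH3:2]` the methyl group sits on N1, which is now drawn with a positive formal charge, and O3 is drawn with a negative one. The link between nitrogen and oxygen is there on both sides of the arrow. Two bonds are involved: C2-O3 breaks and C2-N1 forms. N1 and O3 are neighbours, so the methyl carbon moves from one atom to the atom next to it.

Before any number, here is what somebody who saw only these structures made of them. The forecaster reasoned that a product with separated charges is costly in the gas phase, so that the transition state should look like the product and come late. The forecaster argued that a saturated carbon cannot be well bonded to nitrogen and oxygen at once, and it reasoned that this should make the barrier high. The forecaster thought the ethynyl group would draw on the lone pair of nitrogen, so that the new bond to nitrogen should be delayed. It therefore expected the bond to oxygen to stretch before the bond to nitrogen counted for much. The forecaster also pictured the methyl group as never coming free, so that the passage would be one continuous motion with no intermediate.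

Now we walk along the path itself. Two conventions are needed. On energies: unless something else is named, an energy here is an electronic energy at B3LYP-D3(BJ)/def2-SVP in the gas phase, and a barrier is counted from the minimum at the reactant end of the path. On bonding: by bond order is meant the Wiberg bond order in the IAO basis, by charge the IAO charge.

Look at the methyl carbon in the middle of the stretch and ask where it stands between its two partners: at 51% of the stretch of the path in which the bonds change the electronic energy at B3LYP-D3(BJ)/def2-SVP in the gas phase is 78.7 kcal/mol above the minimum at the reactant end of the path, with C2-N1 at 1.87 Å (bond order 0.31), C2-O3 at 1.85 Å (0.57).

Where does the top of the profile lie from here? The transition state comes at 67% of the stretch of the path in which the bonds change. The climb comes out as an 81.7 kcal/mol barrier in electronic energy above the minimum at the reactant end of the path at B3LYP-D3(BJ)/def2-SVP in the gas phase. A single-point energy on the same geometries yields a 79.4 kcal/mol barrier in electronic energy above the minimum at the reactant end of the path at ωB97M-V/def2-TZVP//B3LYP-D3(BJ)/def2-SVP in the gas phase. Regarding that height, the blind forecast of 58.0 kcal/mol for the barrier in electronic energy above the minimum at the reactant end of the path at B3LYP-D3(BJ)/def2-SVP in the gas phase was 23.7 kcal/mol too low.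

As to the place of the saddle point on the path, the blind forecast that the transition state would be late does not hold: judged by how far the bond changes have come, the transition state is central.

Beyond the top, the thing to watch is what remains between the methyl carbon and the oxygen, and what the nitrogen has by then. Close to the product end, at 91% of the stretch of the path in which the bonds change the electronic energy at B3LYP-D3(BJ)/def2-SVP in the gas phase is 74.4 kcal/mol above the minimum at the reactant end of the path, with C2-N1 at 1.71 Å (bond order 0.76), C2-O3 at 1.98 Å (0.12).

Is there any stop on the way? The blind forecast that the path would run in one stage holds: the path has a single stage.

That leaves your question of the sequence of the two bond changes. The calculation locates each midpoint: C2-O3 is half changed at 55% of the stretch of the path in which the bonds change, and C2-N1 is half changed at 64% of that stretch. The blind forecast that C2-O3 would change before C2-N1 along the path has the numbers leaning in its favour: they put C2-O3 ahead, though not by enough on every measure for a firm call.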